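What does trading a cyclopropyl group for a 4-bromophenyl group on one sulfur atom do to the barrier of a step that cuts a sulfur-sulfur bond? The 4-bromophenyl member is drawn as `C[CH2:8][S:3][S@@:6](c1ccc(Br)cc1)=[O:7]>>C[CH:8]=[S:3].Brc1ccc([S:6][OH:7])cc1`, and the cyclopropyl member as `C[CH2:8][S:3][S@:6](C1CC1)=[O:7]>>C[CH:8]=[S:3].C1CC1[S:6][OH:7]`. Read from left to right, H8 moves from C8 to O7: H8-C8 breaks and H8-O7 forms. S3-S6 breaks in the same step, C8-S3 rises to a double bond, and S6-O7 drops to a single bond. Two molecules result: one holds C8 and S3, the other S6, O7 and H8.

The group that varies sits on S6, an atom that loses a bond, and nothing else differs between the two reactants. Both carry the same ethyl chain on S3 and the same oxygen on S6. O7, the atom that receives H8, is bonded to S6 as well. C8, the atom that gives up H8, is joined to S6 through S3. Two questions stand open. How high is the barrier with each group? And what happens at the transition state to the bonds around S6?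

Here the level is ωB97M-V/def2-TZVP//B3LYP-D3(BJ)/def2-SVP in the gas phase, energies are told in electronic energy and a barrier is measured from the reactant at its lowest located minimum, save where something else is named. In the calculation, going from the cyclopropyl member to the 4-bromophenyl member lowers the barrier in electronic energy above the reactant at its lowest located minimum at ωB97M-V/def2-TZVP//B3LYP-D3(BJ)/def2-SVP in the gas phase by 1.8 kcal/mol, from 31.4 kcal/mol to 29.6 kcal/mol.

Next come the two transition states, one bond at a time. Bond orders are Wiberg bond orders in the IAO basis, at B3LYP-D3(BJ)/def2-SVP. The varied group stands on S6, and the bond to take up next is S3-S6. Set against H8-C8, where has S3-S6 got to in the 4-bromophenyl member? The calculation finds that H8-C8 and S3-S6 are about equally far along at the transition state of the 4-bromophenyl member. How do the two bonds to H8 compare in each member? Computed for this hydrogen, H8-O7 and H8-C8 are about equally far along at the transition state of the 4-bromophenyl member, and at the transition state of the cyclopropyl member, H8-C8 and H8-O7 are about equally far along. Side by side, the two members are about the same in the H8-O7 distance, the H8-C8 distance, the S3-S6 distance, the mean share of their change in bond order that the three forming and breaking bonds have made and the synchronicity, all at the transition state. As for the position along the path, the transition state is central in both members.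

Where does the step end? The reaction energy in electronic energy between the separate, relaxed molecules of the two sides at ωB97M-V/def2-TZVP//B3LYP-D3(BJ)/def2-SVP in the gas phase for the 4-bromophenyl member, 20.4 kcal/mol, is lower than that for the cyclopropyl member, 21.8 kcal/mol.

How far does the effect on the barrier hang on the method? The 4-bromophenyl member has a 17.7 kcal/mol barrier in electronic energy above the reactant at its lowest located minimum at B3LYP-D3(BJ)/def2-SVP in the gas phase for the 4-bromophenyl member. The cyclopropyl member shows an 18.7 kcal/mol barrier in electronic energy above the reactant at its lowest located minimum at B3LYP-D3(BJ)/def2-SVP in the gas phase for the cyclopropyl member.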